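Take this reactant: `C[Si](C)(C)C/[CH:9]=[CH:1]/[O:6][CH2:2][C:7]#[CH:4]`. A (trimethylsilyl)methyl group sits on C9, C9 is double-bonded to C1, O6 stands on C1, O6 carries C2, and C2 is bonded to C7 of the triple bond C7-C4. Now look at its counterpart, `CCOC(=O)/[CH:9]=[CH:1]/[O:6][CH2:2][C:7]#[CH:4]`. The chain is the same, and C9 carries an ethoxycarbonyl group in place of the (trimethylsilyl)methyl group.

What happens to these atoms? You can read it from the step as drawn: `C[Si](C)(C)C/[CH:9]=[CH:1]/[O:6][CH2:2][C:7]#[CH:4]>>C[Si](C)(C)C[C@H:9]([CH:4]=[C:7]=[CH2:2])[CH:1]=[O:6]`. C9-C4 forms and O6-C2 breaks. C1-O6 rises to a double bond, C2-C7 rises to a double bond, and C9-C1 drops to a single bond. At the transition state the reacting atoms form a ring of six atoms.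

Where, then, does the change sit? It sits on C9, an atom that gains a bond in this step. That leaves you with three questions. What does swapping the group do to the barrier? Does the swap show at C9-C4, the new bond at the atom that carries the group? Does it reach O6-C2, the bond that breaks at the other end of the ring?

Begin with the barrier. For the energies, energies are given in electronic energy at ωB97M-V/def2-TZVP//B3LYP-D3(BJ)/def2-SVP in the gas phase, unless something else is named, and a barrier is counted from the reactant at its lowest located minimum. In the calculation, going from the ethoxycarbonyl member to the (trimethylsilyl)methyl member lowers the barrier in electronic energy above the reactant at its lowest located minimum at ωB97M-V/def2-TZVP//B3LYP-D3(BJ)/def2-SVP in the gas phase by 4.3 kcal/mol, from 34.7 kcal/mol to 30.4 kcal/mol.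

Now go to the two transition states and take the bonds one at a time. For the bonds, the bond orders are of Wiberg's kind, in the IAO basis, at B3LYP-D3(BJ)/def2-SVP. What do you find at C9, where the group sits? The ethoxycarbonyl member has 2.21 Å for C9-C4 and 1.83 Å for O6-C2 at the transition state of the ethoxycarbonyl member, and the (trimethylsilyl)methyl member has 2.20 Å for C9-C4 and 1.79 Å for O6-C2 at the transition state of the (trimethylsilyl)methyl member. Set side by side, the two members are about the same in the C9-C4 distance, the share of its change in bond order that C9-C4 has made and the share of its change in bond order that O6-C2 has made, all at the transition state.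

And the breaking bond? Look at its length alone: O6-C2 at the transition state of the (trimethylsilyl)methyl member, 1.79 Å, is shorter than that bond at the transition state of the ethoxycarbonyl member, 1.83 Å.

Where do these saddle points stand on the path? In the calculation, the transition state is early in both members.

And where does the step end? Both products carry a new carbonyl at C1 and a chain of two cumulated double bonds from C4 to C2. On the energy of that end point, the reaction energy in electronic energy between the separate, relaxed molecules of the two sides at ωB97M-V/def2-TZVP//B3LYP-D3(BJ)/def2-SVP in the gas phase for the (trimethylsilyl)methyl member, -22.2 kcal/mol, is lower than that for the ethoxycarbonyl member, -15.7 kcal/mol.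

To close, turn back to the barriers at the geometry's own level, where the barrier in electronic energy above the reactant at its lowest located minimum at B3LYP-D3(BJ)/def2-SVP in the gas phase for the (trimethylsilyl)methyl member, 25.9 kcal/mol, is lower than that for the ethoxycarbonyl member, 30.2 kcal/mol.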